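The trifluoroacetyl member: `O=C(c1ccc[n:3][c:4]1[N:1]=[N+:5]=[N-:2])C(F)(F)F>>O=C(c1ccc[n:3]2[n:2][n:5][n:1][c:4]12)C(F)(F)F`

The (trimethylsilyl)methyl member: `C[Si](C)(C)Cc1ccc[n:3][c:4]1[N:1]=[N+:5]=[N-:2]>>C[Si](C)(C)Cc1ccc[n:3]2[c:4]1[n:1][n:5][n:2]2`

One class holds both reactions shown: taken from left to right as drawn, either one is an azide-tetrazole ring closure.

Single change between the two structures: the trifluoroacetyl member has a trifluoroacetyl group on the pyridine ring, and the (trimethylsilyl)methyl member has a (trimethylsilyl)methyl group at that same ring position. The labels mean the same atoms in both, so the bond changes go down once.

Left-hand side, each member: one six-membered pyridine ring, with ring nitrogen N3 and its neighbouring ring carbon C4. C4 carries an open azide chain, attached through N1, with N5 in the middle and N2 at the free end. N5 has a formal plus charge, N2 a formal minus charge.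

Right-hand side, each member: two fused rings. N2 is now bonded to N3, and that closes a five-membered ring of C4, N1, N5, N2 and N3, which shares C4 and N3 with the six-membered ring. N3-N2 is the new bond, and no bond is gone. C4-N1 gains double-bond character. The open chain and both formal charges are absent from this side.

Where the changed group sits: on the ring carbon bonded directly to C4, so next to an atom whose bonds change, on the left-hand side and on the right-hand side alike. The trifluoroacetyl group is attached there through its carbonyl carbon, the (trimethylsilyl)methyl group through its methylene carbon.

One definition serves both members: right-hand side less left-hand side, taken between the reactant and the product, each at its lowest located minimum; lower means more negative or less positive, and a lower member is named only where the two differ by more than 1.0 kcal/mol; what is compared throughout is the electronic reaction energy in the gas phase; the four numbers rest on the structures optimised at B3LYP-D3(BJ)/def2-SVP.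

For the reaction energy at B3LYP-D3(BJ)/def2-SVP the calculation returns 1.6 kcal/mol for the trifluoroacetyl member and -0.9 kcal/mol for the (trimethylsilyl)methyl member; the difference comes to 2.5 kcal/mol, and the lower value belongs to the (trimethylsilyl)methyl member.

The reaction energies at B3LYP-D3(BJ)/def2-TZVP are 2.0 kcal/mol (the trifluoroacetyl member) and -0.8 kcal/mol (the (trimethylsilyl)methyl member); the two differ by 2.8 kcal/mol, with the (trimethylsilyl)methyl member the lower.

Subtracting the trifluoroacetyl member's reaction energy from the (trimethylsilyl)methyl member's gives the energy of a formal exchange: the (trimethylsilyl)methyl member's reaction forwards, the trifluoroacetyl member's backwards.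

The trifluoroacetyl member's reaction energy shifts by +0.4 kcal/mol between B3LYP-D3(BJ)/def2-SVP and B3LYP-D3(BJ)/def2-TZVP; the (trimethylsilyl)methyl member's shifts by +0.1 kcal/mol; the difference between the two changes by 0.3 kcal/mol, from -2.5 kcal/mol to -2.8 kcal/mol.

From 391 reactions of this class 447 pairs were formed and counted: the median shift of a reaction energy is 0.1 kcal/mol in size, the median change of a difference 0.1 kcal/mol; eight in ten differences change by 0.3 kcal/mol or less; ranking is possible at B3LYP-D3(BJ)/def2-SVP for 162 pairs: at B3LYP-D3(BJ)/def2-TZVP the ranking comes out the same in 153, opposite in none, too close to call in 9; this pair is one of the pairs counted for the class.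

If a further pair from the class is to be judged, take the difference as it stands at B3LYP-D3(BJ)/def2-SVP and use that value at B3LYP-D3(BJ)/def2-TZVP: eight pairs out of ten stay within 0.3 kcal/mol; the lower member stays the lower in 153 of 162 pairs that can be ranked; here the difference is no steadier than a single reaction energy, whose median shift is 0.1 kcal/mol against 0.1 kcal/mol; what is measured is the change of level, not the error of either level.

Held against that rule, this pair's difference changes by 0.3 kcal/mol, within the rule's 0.3 kcal/mol; the (trimethylsilyl)methyl member stays the lower member, at B3LYP-D3(BJ)/def2-SVP and at B3LYP-D3(BJ)/def2-TZVP.

How often such an estimate holds was counted on some computed cases of the class; for further cases it may hold less often.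

With the geometries unchanged, a better level, ωB97M-V/def2-TZVP, gives reaction energies of -3.8 kcal/mol for the trifluoroacetyl member and -6.6 kcal/mol for the (trimethylsilyl)methyl member. In electronic energy the step for the trifluoroacetyl member is therefore downhill, not uphill.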